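Both reactants, `[CH2:10]=[CH:2]/[CH:3]=[CH:5]\[CH:1]=[CH:6]/[CH2:4]Cc1ccccc1` and `[CH2:10]=[CH:2]/[CH:3]=[CH:5]\[CH:1]=[CH:6]/[CH2:4]C(N)=O`, carry the same open chain with three drawn double bonds: C6-C1, C5-C3 and C2-C10. C4 is the saturated carbon at one end of that chain and bears H4, while C10 is the methylene end at the other. In the benzyl member C4 also bears a methylene group that carries a phenyl ring. In the carbamoyl member it bears the carbonyl carbon of the carbamoyl group directly. The one change sits on C4, an atom that loses a bond.

The drawings also settle which bonds change. H4 moves from C4 to C10: H4-C4 breaks and H4-C10 forms. C4-C6, C1-C5 and C3-C2 each rise to a double bond, while C6-C1, C5-C3 and C2-C10 each drop to a single bond.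

What should the change on C4 do to the barrier? The forecaster reasoned that the saturated methylene carbon would cut the phenyl ring off from C4. It expected the benzyl group to act as a plain alkyl group. The forecaster argued that a carbonyl directly on C4 would delocalise the density left there as H4 departs. It expected the same carbonyl to stabilise the forming double bond at C4 by conjugation. It expected H4-C4 to be weakened already in the reactant. The forecaster expected the carbamoyl member to have the lower barrier and put a size on the gap. Barriers are counted from the reactant at its lowest located minimum; unless something else is named they are given in electronic energy, in the gas phase, at ωB97M-V/def2-TZVP//B3LYP-D3(BJ)/def2-SVP. The blind forecast that the carbamoyl member would have the lower barrier holds: the barrier in electronic energy above the reactant at its lowest located minimum at ωB97M-V/def2-TZVP//B3LYP-D3(BJ)/def2-SVP in the gas phase for the carbamoyl member, 25.7 kcal/mol, is lower than that for the benzyl member, 28.4 kcal/mol. On the size of the gap, the blind forecast of 3.0 kcal/mol for the gap by which the carbamoyl member would lie below the other, both barriers taken in electronic energy above the reactant at its lowest located minimum at ωB97M-V/def2-TZVP//B3LYP-D3(BJ)/def2-SVP in the gas phase, came out 0.3 kcal/mol too large, which counts as a hit.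

How do the two barriers stand, read from one member to the other? The barrier in electronic energy above the reactant at its lowest located minimum at ωB97M-V/def2-TZVP//B3LYP-D3(BJ)/def2-SVP in the gas phase of the benzyl member lies 2.7 kcal/mol above that of the carbamoyl member.

What do the two bonds to H4 look like at each transition state? H4-C4 comes up for inspection as the bond on the atom that carries the group, then H4-C10 at the far end of the chain. For the benzyl member, H4-C10 at the transition state of the benzyl member, 1.38 Å, and H4-C4, 1.36 Å, are about the same. By bond order is meant the Wiberg bond order in the IAO basis, at B3LYP-D3(BJ)/def2-SVP. Between the two members, the two members are about the same in the H4-C10 distance, the H4-C4 distance, the share of its change in bond order that H4-C10 has made and the share of its change in bond order that H4-C4 has made, all at the transition state. Taking each member alone, H4-C4 and H4-C10 are about equally far along at the transition state of the benzyl member, and H4-C4 and H4-C10 are about equally far along at the transition state of the carbamoyl member. Along the path, the transition state is central in both members.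

Where does each step end? The reaction energy in electronic energy between the separate, relaxed molecules of the two sides at ωB97M-V/def2-TZVP//B3LYP-D3(BJ)/def2-SVP in the gas phase for the carbamoyl member, -3.2 kcal/mol, is lower than that for the benzyl member, -1.6 kcal/mol.

A last question concerns the energies from the geometry step alone. The barrier in electronic energy above the reactant at its lowest located minimum at B3LYP-D3(BJ)/def2-SVP in the gas phase for the benzyl member, 22.3 kcal/mol, is higher than that for the carbamoyl member, 18.9 kcal/mol.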